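Here is the reaction as drawn: `COC(OC)[C:7](=[C:4]=[O:8])[C:10](C)=[O:2].C[C:5]#[CH:6]>>COC(OC)[c:7]1[c:4](=[O:8])[c:5](C)[cH:6][o:2][c:10]1C`.

What sits on the reacting atoms of `COC(OC)[C:7](=[C:4]=[O:8])[C:10](C)=[O:2]`? C7 has three neighbours: the dimethoxymethyl group, the ketene carbon C4 and the acetyl carbon C10. C4 bears O8, and two cumulated double bonds run from C7 through C4 to O8. C10 carries a methyl group and its carbonyl oxygen O2. O2 and C4 stand at the two ends of a four-atom chain, with C10 and C7 between them.

What sits on the reacting atoms of `[CH:6]#[C:5]C`? These are the two alkyne carbons, joined by a triple bond. C5 carries the methyl group, and C6 carries the one hydrogen. Neither reactant bears a formal charge.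

Which new connections does the product need? The product `COC(OC)[c:7]1[c:10](C)[o:2][cH:6][c:5](C)[c:4]1=[O:8]` has a six-membered ring. Around that ring run C7, C4, C5, C6, O2 and C10. O2-C6 forms and C4-C5 forms: two new bonds, in the same step, tie the ends of the four-atom chain to the two alkyne carbons. The methyl group on C5 ends up beside the carbonyl carbon C4, and the hydrogen on C6 ends up beside the ring oxygen O2.

What becomes of the bonds already present? O2-C10 drops to a single bond. C7-C4 drops to a single bond. C10-C7 rises to a double bond. C6-C5 drops to a double bond. O8 is drawn doubly bound to C4 on both sides of the arrow, now as the carbonyl oxygen outside the ring. C7 keeps the dimethoxymethyl group, C10 keeps its methyl group, and neither methoxy group has a bond that changes.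

What does it cost to reach the saddle point between these structures?

Energies are electronic, at B3LYP-D3(BJ)/def2-SVP; the barrier is counted from the complex of the two partners; each number in a solvent rests on single points at the gas-phase geometries and is set against the gas phase; 0.5 kcal/mol or less counts as about the same. The calculation gives a barrier of 21.0 kcal/mol in the gas phase. For acetonitrile, the conductor-like model raises the barrier by 2.6 kcal/mol; SMD raises it by 3.1 kcal/mol. For toluene, the conductor-like model raises the barrier by 1.4 kcal/mol; SMD raises it by 1.5 kcal/mol. Of the two solvents in the conductor-like model, acetonitrile gives the higher barrier, by 1.2 kcal/mol.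

Charges are IAO charges. The labelled atoms are, as drawn, O2 and C10 of the acetyl group, C7, C4 and O8 of the ketene unit, and C5 and C6 of the alkyne; at them O2-C6 and C4-C5 form, and O2-C10, C10-C7, C7-C4 and C6-C5 change in bond order, while C4-O8 changes only in its computed order. The labelled atoms bear 0.18 e less charge, whatever its sign, at the transition state than at the reactant end of the path. Of every 100 steps computed alike whose labelled atoms bear over 0.10 e less charge, signs aside, at the transition state, acetonitrile in the conductor-like model lowers the barrier in 31, leaves it about the same in 35 and raises it in 34: this step is one of the 34 with the higher barrier; in SMD acetonitrile raises this step's barrier.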